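`c1ccc([N+:7](=[CH2:5])[O-:1])cc1.CS[C:2]#[CH:3]>>CS[C:2]1=[CH:3][CH2:5][N:7](c2ccccc2)[O:1]1`

`c1ccc([N+:7](=[CH2:5])[O-:1])cc1.OC[C:2]#[CH:3]>>OC[C:2]1=[CH:3][CH2:5][N:7](c2ccccc2)[O:1]1`

The two reactions shown share their class: either one, taken from left to right as drawn, is a 1,3-dipolar cycloaddition of a nitrone to an alkyne.

The single change between the two structures is the group on C2: the methylthio member carries there a sulfur atom bearing a methyl group, the hydroxymethyl member a methylene carbon bearing a hydroxyl group. On the left-hand side of each reaction stand two molecules, the same nitrone and an alkyne. The nitrone has a phenyl ring on N7, a double bond from N7 to the methylene carbon C5, and O1 on N7, with a positive formal charge on N7 and a negative one on O1. The alkyne has C2 and C3 joined by a triple bond, with a hydrogen on C3. On the right-hand side stands one neutral molecule with a five-membered ring of O1, N7, C5, C3 and C2. Two bonds are new there: C5-C3 forms, and O1-C2 forms. C5-N7 drops to a single bond, C3-C2 is a double bond where the alkyne has a triple bond, and the formal charges on N7 and O1 are gone. No link between two atoms is lost. In both members the changed group sits directly on C2, an atom whose bonds change: on the alkyne carbon on the left-hand side, and on the ring carbon bonded to O1 on the right-hand side.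

A difference of 1.0 kcal/mol or less is too close to call; above that, the lower reaction energy is the more negative or less positive one; the structures of reactants and products were optimised once, in the gas phase, and both media use them; one definition serves both members: right-hand side less left-hand side, taken between the separate, relaxed molecules of the two sides; what is compared throughout is the electronic reaction energy at B3LYP-D3(BJ)/def2-SVP. In the gas phase the reaction energy of the methylthio member is -55.2 kcal/mol and that of the hydroxymethyl member -57.5 kcal/mol; the hydroxymethyl member's reaction energy is the lower of the two, by 2.3 kcal/mol. In a conductor-like polarizable continuum model of acetonitrile, -50.5 kcal/mol is computed as the reaction energy of the methylthio member, -52.3 kcal/mol as that of the hydroxymethyl member: a difference of 1.8 kcal/mol, and the hydroxymethyl member lies lower. The difference, the hydroxymethyl member's reaction energy less the methylthio member's, is what a formal exchange would cost or give: the hydroxymethyl member's reaction forwards together with the methylthio member's backwards. On going from the gas phase to the conductor-like model of acetonitrile the reaction energy of the methylthio member shifts by +4.7 kcal/mol, the one of the hydroxymethyl member by +5.2 kcal/mol; that takes the difference from -2.3 kcal/mol to -1.8 kcal/mol: a change of 0.5 kcal/mol. Within the class (482 counted pairs from 461 reactions), by size, reaction energies shift by 5.3 kcal/mol in the median and differences change by 0.4 kcal/mol; eight in ten differences change by no more than 0.9 kcal/mol; of 315 pairs with a lower member in the gas phase, that member is still the lower in the conductor-like model of acetonitrile in 285, the other one in none, and the call is too close in 30; this pair was itself counted for the class. On a further pair from this class, estimate the difference in the conductor-like model of acetonitrile by the one in the gas phase; eight times out of ten the two lie within 0.9 kcal/mol; the ranking is kept in 285 of 315 ranked pairs; single reaction energies are shifted at least twice as much, 5.3 kcal/mol against 0.4 kcal/mol in the median; the accuracy of the continuum model is not what these counts test. In this pair the difference changes by 0.5 kcal/mol, within the rule's 0.9 kcal/mol; the ranking is the same both times: the hydroxymethyl member lies lower in the gas phase and in the conductor-like model of acetonitrile.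

How often such an estimate holds was counted on some computed cases of the class; for further cases it may hold less often.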